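`CC(=O)N(C)[CH2:4][CH2:2][N+:5](C)(C)[O-:3]`

Which of the bonds H4-O3, H4-C4 and C2-N5 are made and which are broken in `CC(=O)N(C)[CH2:4][CH2:2][N+:5](C)(C)[O-:3]>>CC(=O)N(C)[CH:4]=[CH2:2].C[N:5](C)[OH:3]`, and which molecules stand on its two sides?

The step drawn here, read from left to right, is a Cope elimination.

The new bond is H4-O3, while H4-C4 and C2-N5 are lost. C4-C2 rises to a double bond. The left side is one molecule, `CC(=O)N(C)[CH2:4][CH2:2][N+:5](C)(C)[O-:3]`, an amine oxide. Its amide nitrogen bears an acetyl group, a methyl group and a two-carbon chain, with C4 bonded to that nitrogen and C2 bonded to N5. C4 and C2 are both methylene carbons, and H4 is one of the two hydrogens on C4. N5 carries two methyl groups and O3, with a formal positive charge on N5 and a formal negative charge on O3. The right side has two molecules, neither with a formal charge. One, `[CH2:2]=[CH:4]N(C)C(C)=O`, is a vinyl amide: C4 bears the amide nitrogen and one hydrogen, and C2 is a methylene end. The other, `C[N:5](C)[OH:3]`, is dimethylhydroxylamine, in which N5 bears the two methyl groups and O3 bears the former H4.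

A reaction energy is the difference between the separate, relaxed molecules of the two sides; all energies are electronic energies in the gas phase; both levels are run on one set of geometries, from B3LYP-D3(BJ)/def2-SVP. At B3LYP/def2-SVP this step's reaction energy is -3.2 kcal/mol; at B3LYP-D3(BJ)/def2-SVP it is 5.0 kcal/mol: a shift of +8.2 kcal/mol; so the reaction energy changes sign with the level. In this class, with 61 steps counted, the shift has its median at +8.2 kcal/mol; +6.5 kcal/mol to +10.3 kcal/mol holds eight of ten; this step, one of those counted, lies inside that span. For a further step in this class, its reaction energy at B3LYP/def2-SVP plus 8.2 kcal/mol stands for the one at B3LYP-D3(BJ)/def2-SVP; the margin is 2.1 kcal/mol, that span's farthest reach from its median; it is the shift's spread that the margin measures: how near either level comes to the true value is another matter. On this step -3.2 kcal/mol plus 8.2 kcal/mol gives 5.0 kcal/mol, which is the value computed at B3LYP-D3(BJ)/def2-SVP to the tenth.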